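`C[S@@:5](=[O:2])[C:4]1(c2c(F)c(F)c(F)c(F)c2F)CC[CH2:3]1>>C[S:5][OH:2].Fc1c(F)c(F)c([C:4]2=[CH:3]CC2)c(F)c1F`

`C[S@:5](=[O:2])[C:4]1(C2CC2)CC[CH2:3]1>>C[S:5][OH:2].C1CC1[C:4]1=[CH:3]CC1`

The two reactions drawn here belong to one class: read from left to right, each is a sulfoxide syn elimination.

The two structures differ at one position: the group on C4 is pentafluorophenyl in the pentafluorophenyl member and cyclopropyl in the cyclopropyl member. Each reactant is a cyclobutane, a ring of four carbons, in which C4 is a quaternary centre. C4 carries the varied group and a methylsulfinyl group, whose sulfur S5 bears a methyl group and the oxygen O2. C3, a ring neighbour of C4, is a methylene carbon, and H3 is one of its two hydrogens. The pentafluorophenyl group is a benzene ring with fluorine on each of its five free ring carbons; the cyclopropyl group is a saturated ring of three carbons, joined to C4 through one of them.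

In each reaction one bond forms and two break: H3-O2 forms, H3-C3 breaks and C4-S5 breaks. In the same step, C3-C4 rises to a double bond and S5-O2 drops to a single bond. The varied group is bonded directly to C4, an atom that loses its bond to S5, and it stays on C4 through the reaction. Each reaction gives two products. One is the same in both: S5 keeps its methyl group and stays bonded to O2, which now carries the former H3. The other is a cyclobutene with its double bond between C3 and C4, and with the varied group on C4.

A gap is called only where it is larger than 1.0 kcal/mol; the level B3LYP-D3(BJ)/def2-SVP and the gas phase apply to every barrier here; one set of geometries, from B3LYP-D3(BJ)/def2-SVP, serves both kinds of energy, and the harmonic frequencies come from there too; the two barriers have the same kind of zero: the reactant at its lowest located minimum; for the free energies every molecule counts as an ideal gas at 1 atm and 298.15 K.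

In electronic energy the calculation gives 23.5 kcal/mol for the pentafluorophenyl member and 26.0 kcal/mol for the cyclopropyl member; the pentafluorophenyl member's is the lower by 2.5 kcal/mol.

In free energy the barrier is 18.3 kcal/mol for the pentafluorophenyl member and 21.0 kcal/mol for the cyclopropyl member: the pentafluorophenyl member has the lower barrier, by 2.7 kcal/mol.

From electronic energy to free energy the pentafluorophenyl member's barrier moves by -5.2 kcal/mol and the cyclopropyl member's by -5.0 kcal/mol; the gap, the cyclopropyl member's barrier less the pentafluorophenyl member's, goes from +2.5 kcal/mol to +2.7 kcal/mol: a move of 0.2 kcal/mol.

With 71 pairs of 85 reactions of this class counted, 4.3 kcal/mol is the median size of a barrier's move and 0.6 kcal/mol that of a gap's; eight of ten gaps move by 1.4 kcal/mol or less; 41 of the pairs have a gap that is called in electronic energy: in free energy the order is kept in 33 of these, turned round in none and too close to call in 8; this pair is one of those counted.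

Turning to a further pair of the class, the estimate of the gap in free energy is the gap in electronic energy, to within 1.4 kcal/mol in eight cases of ten; a barrier by itself moves by 4.3 kcal/mol in the median, at least twice as far as a gap (0.6 kcal/mol); what is counted is what the change of the kind of energy does to a pair's gap, not the error of the harmonic treatment.

The gap of this pair moves by 0.2 kcal/mol, which lies within the 1.4 kcal/mol that covers eight cases of ten; and the order stands: the lower barrier is the pentafluorophenyl member's in electronic energy and in free energy.

How often such an estimate holds was counted on some computed cases of the class; for further cases it may hold less often.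

With the geometries unchanged, a better level, ωB97M-V/def2-TZVP, gives electronic barriers of 38.0 kcal/mol for the pentafluorophenyl member and 39.4 kcal/mol for the cyclopropyl member.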